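For the step `c1c2nc(-c3c(C)c(c[n:7]c3)C)n(C3CC3)c2cc(F)c1F.C[CH2:2][Br:1]>>C[CH2:2][n+:7]1cc(-c2nc3c(cc(c(c3)F)F)n2C2CC2)c(c(c1)C)C.[Br-:1]`, which bonds change, what does the transition state look like, and how large is the barrier?

N7-C2 forms and C2-Br1 breaks, and these are the two bonds that change. The change drawn is a halide displacement at carbon by the ring nitrogen of a pyridine-type ring. N7 is the ring nitrogen of the substrate, and C2 is the methylene carbon of the bromoethane, bonded to a methyl group, two hydrogens and Br1. Both ring carbons next to N7 carry a hydrogen; the two methyl groups and the benzimidazole substituent stand on the three remaining ring carbons. That benzimidazole carries two fluorines on its benzo ring and a cyclopropyl group on nitrogen. In the products N7 bears a formal positive charge and Br1 is a bromide anion.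

What are the two distances at the transition state? In the reactant the bromoethane has C2-Br1 at 1.96 Å at the path's reactant end. The saddle point has lengths of 1.96 Å for N7-C2 and 2.55 Å for C2-Br1 at the saddle, and the product has N7-C2 at 1.49 Å at the path's product end.

How much bonding do these two contacts carry at the saddle point? In what follows, GFN2-xTB provided the Wiberg bond orders and the charges. The transition state has an N7-C2 bond order of 0.37 at the saddle point and a C2-Br1 bond order of 0.50.

Which way does charge move between the two partners? The substrate has given up charge at the saddle point, and the bromoethane has taken up charge at the saddle point.

How high is the step? Coordinates and energies rest on OrbMol v2, which is a neural network potential. For the energy, energies are gas-phase free energy (low modes treated after Grimme, 1 atm and 298 K), counted from the separate molecules, unless said otherwise. The step has a barrier of 40.7 kcal/mol. One initial conformer underlies the barrier. The potential aims to copy ωB97M-V in def2-TZVPD.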